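`Brc1ccc(/[CH:3]=[S+:9]/[O-:7])cc1.C[C:4]#[C:2]Br>>C[C:4]1=[C:2](Br)[O:7][S:9][C@@H:3]1c1ccc(Br)cc1`

`CC(C)/[CH:3]=[S+:9]/[O-:7].C[C:4]#[C:2]Br>>CC(C)[C@@H:3]1[S:9][O:7][C:2](Br)=[C:4]1C`

The two reactions drawn here belong to one class: read from left to right, each is a 1,3-dipolar cycloaddition of a sulfine (a thiocarbonyl oxide) to an alkyne.

One group on one carbon is the only change between the two drawings: the 4-bromophenyl member has a 4-bromophenyl ring on C3, and the isopropyl member has an isopropyl group there. The group sits directly on a reacting atom: C3 gains a new bond. In each sulfine, C3 also holds a hydrogen and is double-bonded to S9, which carries the positive charge. S9 in turn holds O7, which carries the negative charge. The partner is the same alkyne in both reactions, with a triple bond between C4, which bears a methyl group, and C2, which bears a bromine. Two new bonds form: C3-C4 and O7-C2. These tie the two ends of the sulfine unit, C3 and O7, to the two alkyne carbons. C3-S9 drops to a single bond, and C4-C2 drops to a double bond. No bond is drawn as cut. Each product is a neutral five-membered ring running C3, C4, C2, O7, S9 and back to C3. Its double bond joins C4, still bearing the methyl group, to C2, still bearing the bromine, and C3 is now a saturated carbon holding a hydrogen and the group that differs.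

The two barriers have the same kind of zero: the separated molecules; the barriers are given in electronic energy, all of them at B3LYP-D3(BJ)/def2-SVP; gaps of 1.0 kcal/mol or less are left uncalled; both media use one set of geometries, optimised in the gas phase.

In the gas phase the calculation gives 11.6 kcal/mol for the 4-bromophenyl member and 14.0 kcal/mol for the isopropyl member; the 4-bromophenyl member's is the lower by 2.4 kcal/mol.

In a conductor-like polarizable continuum model of acetonitrile the barrier is 13.7 kcal/mol for the 4-bromophenyl member and 15.7 kcal/mol for the isopropyl member; the 4-bromophenyl member's is the lower by 2.0 kcal/mol.

The change from the gas phase to the conductor-like model of acetonitrile moves the 4-bromophenyl member's barrier by +2.1 kcal/mol and the isopropyl member's by +1.7 kcal/mol: the gap (the isopropyl member's barrier less the 4-bromophenyl member's) goes from +2.4 kcal/mol to +2.0 kcal/mol and so moves by 0.4 kcal/mol.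

Among 562 counted pairs that 457 reactions of the class form, the sizes of the moves have these medians: 3.0 kcal/mol for a barrier, 0.4 kcal/mol for a gap; for eight of ten gaps the move is 1.0 kcal/mol or less; among the 276 pairs with a called gap in the gas phase the order is the same in the conductor-like model of acetonitrile for 221, the other way round for 1 and too close to call for 54; this pair is one of those counted.

Where a further pair of the class comes in, the gap in the gas phase carries over to the conductor-like model of acetonitrile as it is, within 1.0 kcal/mol in eight cases of ten; a barrier by itself moves by 3.0 kcal/mol in the median, at least twice as far as a gap (0.4 kcal/mol); what is counted is what the change of medium does to a pair's gap, not the error of the continuum model.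

The gap of this pair moves by 0.4 kcal/mol, which lies within the 1.0 kcal/mol that covers eight cases of ten; the order of the two holds, with the 4-bromophenyl member the lower in the gas phase as in the conductor-like model of acetonitrile.

How often such an estimate holds was counted on some computed cases of the class; for further cases it may hold less often.

Oxidised sulfur needs a larger basis than def2-SVP. B3LYP-D3(BJ)/def2-SVP puts the gas-phase barriers too low: on the same geometries ωB97M-V/def2-TZVP gives 20.9 kcal/mol for the 4-bromophenyl member and 24.1 kcal/mol for the isopropyl member.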